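`CC[C@@H:7](C(=O)OC)[CH2:3][O:5][C:2](C)=[O:9]`

What do people mean by "the barrier" of this elimination, when one saddle point can be quoted with several different numbers?

Let us begin with the structures. C7 carries H7, an ethyl group, a methyl ester group and the methylene carbon C3. C3 carries O5, and O5 leads to C2, which bears a methyl group and the carbonyl oxygen O9. The step as drawn is `CC[C@@H:7](C(=O)OC)[CH2:3][O:5][C:2](C)=[O:9]>>CC[C:7](C(=O)OC)=[CH2:3].C[C:2](=[O:5])[OH:9]`.

The step drawn here, read from left to right, is an ester pyrolysis (syn elimination of an acid from a carboxylic or carbonic ester).

H7-O9 forms, H7-C7 breaks and C3-O5 breaks. Meanwhile C7-C3 rises to a double bond, O5-C2 rises to a double bond and C2-O9 drops to a single bond. The reacting atoms form a ring of six atoms.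

What could one say before any calculation? The forecaster reasoned that the ester group on C7 would make H7 more acidic. It reasoned that conjugation of the new double bond with the ester carbonyl would stabilize the transition state. The forecaster thought that the primary C3 would stabilize positive character poorly and keep the barrier up. For the overall energy, the forecaster reasoned that trading a carbon-oxygen and a carbon-hydrogen bond for a pi bond and an oxygen-hydrogen bond would cost energy, and it expected conjugation to moderate that cost.

Now we need a convention for the energies. The setting, unless another is named: electronic energy, ωB97M-V/def2-TZVP//B3LYP-D3(BJ)/def2-SVP, the gas phase, with a barrier measured from the reactant at its lowest located minimum. Here the calculation places the saddle point at a 44.4 kcal/mol barrier at ωB97M-V/def2-TZVP//B3LYP-D3(BJ)/def2-SVP in the gas phase, in electronic energy, above the reactant at its lowest located minimum. The blind forecast of 41.0 kcal/mol for the barrier in electronic energy above the reactant at its lowest located minimum at ωB97M-V/def2-TZVP//B3LYP-D3(BJ)/def2-SVP in the gas phase proved 3.4 kcal/mol too low.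

That is only the bare electronic number, so let us walk through the other kinds of energy. Zero-point energy brings a 39.5 kcal/mol barrier at ωB97M-V/def2-TZVP//B3LYP-D3(BJ)/def2-SVP in the gas phase, in electronic energy with zero-point energy, above the reactant at its lowest located minimum. Enthalpy brings a 39.8 kcal/mol barrier at ωB97M-V/def2-TZVP//B3LYP-D3(BJ)/def2-SVP in the gas phase, in enthalpy, above the reactant at its lowest located minimum. Free energy brings a 38.0 kcal/mol barrier at ωB97M-V/def2-TZVP//B3LYP-D3(BJ)/def2-SVP in the gas phase, in free energy (harmonic, 1 atm), above the reactant at its lowest located minimum. With the low modes after Grimme, the step has a 38.8 kcal/mol barrier at ωB97M-V/def2-TZVP//B3LYP-D3(BJ)/def2-SVP in the gas phase, in free energy (low modes after Grimme, 1 atm), above the reactant at its lowest located minimum.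

One more choice remains. A standard state says at which fixed pressure or, for a dissolved species, at which fixed concentration each species is counted when its free energy is stated. On the molar standard state, the harmonic treatment gives a 38.0 kcal/mol barrier at ωB97M-V/def2-TZVP//B3LYP-D3(BJ)/def2-SVP in the gas phase, in free energy (harmonic, 1 M), above the reactant at its lowest located minimum.

Next, keep the geometries and change the method. With the saddle point and the minima on both sides kept as optimised at B3LYP-D3(BJ)/def2-SVP, the barrier in electronic energy above the reactant at its lowest located minimum in the gas phase comes to 41.8 kcal/mol at B3LYP-D3(BJ)/def2-SVP, 42.6 kcal/mol at B3LYP/6-31G(d), 46.2 kcal/mol at M06-2X/6-311+G(d,p), 43.9 kcal/mol at ωB97X-D/6-311+G(d,p) and 44.4 kcal/mol at ωB97M-V/def2-TZVP.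

Last comes a continuum medium. Going from the gas phase to a conductor-like polarizable continuum model of acetonitrile at B3LYP-D3(BJ)/def2-SVP, in electronic energy, lowers the barrier, counted from the reactant at its lowest located minimum, by 1.2 kcal/mol.

Finally, where does the step lead? The path ends with a reaction energy of 7.9 kcal/mol at ωB97M-V/def2-TZVP//B3LYP-D3(BJ)/def2-SVP in the gas phase, in electronic energy, between the minima at the two ends of the path. Next comes a reaction energy of 14.1 kcal/mol at ωB97M-V/def2-TZVP//B3LYP-D3(BJ)/def2-SVP in the gas phase, in electronic energy, between the separate, relaxed molecules of the two sides. As for the energy of the products, the blind forecast of 11.0 kcal/mol for the reaction energy in electronic energy between the separate, relaxed molecules of the two sides at ωB97M-V/def2-TZVP//B3LYP-D3(BJ)/def2-SVP in the gas phase proved 3.1 kcal/mol too low.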